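The oxazol-2-yl member is drawn as `C[C@@H:4](c1ncco1)[OH:7].CC/[CH:8]=[N:1]/C>>C[C:4](c1ncco1)=[O:7].CC[CH2:8][NH:1]C`, and the 3-furyl member as `C[C@H:4](c1ccoc1)[OH:7].CC/[CH:8]=[N:1]/C>>C[C:4](c1ccoc1)=[O:7].CC[CH2:8][NH:1]C`. The two reactions drawn here belong to one class: read from left to right, each is an uncatalysed transfer of two hydrogens from an alcohol to an imine.

Handedness aside, one thing differs between the two drawings: the ring on C4. In the oxazol-2-yl member that ring is an oxazole, a five-membered ring with one oxygen and one nitrogen, joined to C4 through the ring carbon between those two atoms. In the 3-furyl member it is a furan, a five-membered ring with one oxygen, joined to C4 through a ring carbon that has no bond to that oxygen. Everything else in the two drawings is the same, except that C4 is drawn with opposite configurations, which does not affect the barriers because the imine is achiral. The alcohol is a secondary one: C4 carries a methyl group, the ring, H4 and the oxygen O7, which holds H7. The imine has a double bond between C8 and N1, an ethyl group on C8 and a methyl group on N1. Two bonds break, C4-H4 and O7-H7, and two form, H4-C8 and H7-N1. C4-O7 rises to a double bond, and C8-N1 drops to a single bond. The changed ring sits directly on C4, an atom that loses a bond, and none of the ring's own bonds breaks or forms. The products are a methyl ketone that keeps the ring on C4 and a secondary amine, methyl propyl amine, which is the same for both members.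

At 1.0 kcal/mol or less a gap counts as too close to call; the level B3LYP-D3(BJ)/def2-SVP and the gas phase apply to every barrier here; the two barriers have the same kind of zero: the separated molecules; the geometries come from B3LYP-D3(BJ)/def2-SVP for both kinds of energy, the harmonic frequencies from the same level; the free energies are for 298.15 K, each molecule taken as an ideal gas at 1 atm; from two separated molecules a barrier in free energy also counts the free motion that is lost when the two move as one at the saddle point, which the electronic energy leaves out. In electronic energy the calculation gives 18.9 kcal/mol for the oxazol-2-yl member and 17.6 kcal/mol for the 3-furyl member: the two lie 1.3 kcal/mol apart, and the 3-furyl member has the lower barrier. The oxazol-2-yl member comes to a barrier of 30.2 kcal/mol in free energy, the 3-furyl member to one of 27.8 kcal/mol; the gap is 2.4 kcal/mol, and the lower barrier is the 3-furyl member's. From electronic energy to free energy the oxazol-2-yl member's barrier moves by +11.3 kcal/mol and the 3-furyl member's by +10.2 kcal/mol; the gap between the two, counted as the 3-furyl member's barrier less the oxazol-2-yl member's, changes from -1.3 kcal/mol to -2.4 kcal/mol, by 1.1 kcal/mol. Taking the counted pairs of the class together, 192 pairs of 189 reactions, by size, the median move is 10.4 kcal/mol for a barrier and 0.4 kcal/mol for a gap, and eight gaps of ten move by 1.0 kcal/mol or less; 103 of the pairs have a gap that is called in electronic energy: in free energy the order is kept in 88 of these, turned round in none and too close to call in 15; this pair is among those counted. Where a further pair of the class comes in, take the gap in electronic energy as the estimate of the gap in free energy, usually to within 1.0 kcal/mol; the barriers themselves move at least twice as far: 10.4 kcal/mol in the median against 0.4 kcal/mol; none of these numbers says how accurate the harmonic treatment is. This pair's own move of the gap, 1.1 kcal/mol, lies beyond the 1.0 kcal/mol that covers eight cases of ten; and the order stands: the lower barrier is the 3-furyl member's in electronic energy and in free energy.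

How often such an estimate holds was counted on some computed cases of the class; for further cases it may hold less often.

The electronic barriers are better taken from ωB97M-V/def2-TZVP, which on the same geometries gives 29.9 kcal/mol for the oxazol-2-yl member and 27.7 kcal/mol for the 3-furyl member.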